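In `C[C:3](=[O:9])[C:7](c1ccncc1)=[C:6]=[O:10].C[C:1]#[C:4]C>>C[c:3]1[o:9][c:1](C)[c:4](C)[c:6](=[O:10])[c:7]1-c1ccncc1`, the bonds to be made are O9-C1 and C6-C4, and no pair of bonded atoms comes apart. The step drawn here, read from left to right, is a [4+2] cycloaddition of an alpha-oxoketene with an alkyne to a 4H-pyran-4-one. The oxoketene `C[C:3](=[O:9])[C:7](=[C:6]=[O:10])c1ccncc1` is built around C7, which carries three groups as drawn: an acetyl group through C3, a pyridine ring joined through the ring carbon opposite its nitrogen, and the ketene unit through its double bond to C6. C3 bears a methyl group and the double-bonded O9. C6 is the central ketene carbon, with double bonds to C7 and O10. The atoms O9, C3, C7 and C6 form an open chain of four, and O9 and C6 are its two ends. The alkyne `C[C:1]#[C:4]C` is symmetric: C1 and C4 are joined by a triple bond, and each bears one methyl group. O9 bonds to C1 and C6 bonds to C4, and these two new bonds close a six-membered ring. Along the old chain, O9-C3 drops to a single bond, C3-C7 rises to a double bond and C7-C6 drops to a single bond. C1-C4 drops to a double bond. C6-O10 is drawn as a double bond on both sides of the arrow. In the new ring of the product `C[c:1]1[o:9][c:3](C)[c:7](-c2ccncc2)[c:6](=[O:10])[c:4]1C`, O9 is the ring oxygen and C6 the carbonyl carbon. The pyridine ring stays on C7, and the three methyl groups stay on C3, C1 and C4. Geometries from B3LYP-D3(BJ)/def2-SVP; on them electronic energies in the gas phase, barriers from the separated molecules. At B3LYP/def2-SVP this step's barrier is 22.9 kcal/mol, at B3LYP-D3(BJ)/def2-SVP 15.1 kcal/mol: a move by -7.8 kcal/mol. That move has a median of -6.0 kcal/mol in its class (127 steps computed alike) and runs from -6.9 kcal/mol to -5.2 kcal/mol in eight of ten: this step lies under the lower end of that span. The barrier at B3LYP/def2-SVP with the class's median added came within 0.9 kcal/mol of the barrier at B3LYP-D3(BJ)/def2-SVP in eight of ten or more of these steps: allow for as much on a next step of the class. On this step itself 22.9 kcal/mol with the median added gives 16.9 kcal/mol, 1.8 kcal/mol from the 15.1 kcal/mol at B3LYP-D3(BJ)/def2-SVP: outside that allowance; taken as it is, the barrier at B3LYP/def2-SVP misses that at B3LYP-D3(BJ)/def2-SVP by 7.8 kcal/mol; this step is itself among the 127 steps counted.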